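As drawn, `Cl[CH2:9]/[CH:7]=[CH:3]\[CH:6]=[CH2:2]` carries a chlorine and the migrating hydrogen H9 on C9, the saturated carbon at one end of the chain. C9 is joined to C7, and the diene runs from C7 through C3 and C6 to the unsubstituted methylene end C2. In the step H9-C9 breaks and H9-C2 forms. C9-C7 rises to a double bond and C3-C6 rises to a double bond, while C7-C3 drops to a single bond and C6-C2 drops to a single bond. The product `Cl/[CH:9]=[CH:7]/[CH:3]=[CH:6]\[CH3:2]` has the chlorine on a vinylic carbon and a methyl group at the other end.

The forecaster reasoned that a hydrogen shift through a six-membered cyclic arrangement would be costly in a plain pentadiene. It reasoned that the chlorine on C9 should weaken the bond to H9 and should stabilise the character developing at that carbon, so that the barrier would come out somewhat below the unsubstituted case. For the reaction energy, the forecaster argued that both double bonds of the product would be more substituted (a mistake, since only one gains a substituent), that the chlorine lone pair would conjugate with the diene, and that the step should therefore release energy.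

A convention is needed for the energies: what follows is electronic energy at ωB97M-V/def2-TZVP on geometries from B3LYP-D3(BJ)/def2-SVP in the gas phase wherever nothing else is named, with each barrier counted from the reactant at its lowest located minimum. The calculation gives a barrier of 36.9 kcal/mol in electronic energy above the reactant at its lowest located minimum at ωB97M-V/def2-TZVP//B3LYP-D3(BJ)/def2-SVP in the gas phase. On that quantity, the blind forecast of 33.0 kcal/mol for the barrier in electronic energy above the reactant at its lowest located minimum at ωB97M-V/def2-TZVP//B3LYP-D3(BJ)/def2-SVP in the gas phase came out 3.9 kcal/mol too low. The calculation also gives a reaction energy of -2.3 kcal/mol in electronic energy between the separate, relaxed molecules of the two sides at ωB97M-V/def2-TZVP//B3LYP-D3(BJ)/def2-SVP in the gas phase, and the blind forecast of -6.0 kcal/mol for the reaction energy in electronic energy between the separate, relaxed molecules of the two sides at ωB97M-V/def2-TZVP//B3LYP-D3(BJ)/def2-SVP in the gas phase came out 3.7 kcal/mol too low.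

The same saddle point can be quoted in other kinds of energy. As a start, going from electronic energy to electronic energy with zero-point energy lowers the barrier by 3.0 kcal/mol. The enthalpy of activation is the enthalpy difference between saddle point and reactant, that is, the electronic energy difference with the zero-point and thermal terms added. For this step, going from electronic energy to enthalpy lowers the barrier by 3.7 kcal/mol. With the entropy term included, the calculation gives a barrier of 35.3 kcal/mol in free energy (harmonic, 1 atm) above the reactant at its lowest located minimum at ωB97M-V/def2-TZVP//B3LYP-D3(BJ)/def2-SVP in the gas phase. When the low modes are treated differently, going from electronic energy to free energy (low modes after Grimme, 1 atm) lowers the barrier by 2.0 kcal/mol. At the other standard state the calculation gives a barrier of 34.8 kcal/mol in free energy (low modes after Grimme, 1 M) above the reactant at its lowest located minimum at ωB97M-V/def2-TZVP//B3LYP-D3(BJ)/def2-SVP in the gas phase.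

The starting point of the count remains. Here the calculation gives a barrier of 34.7 kcal/mol in electronic energy above the minimum at the reactant end of the path at ωB97M-V/def2-TZVP//B3LYP-D3(BJ)/def2-SVP in the gas phase.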